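Here is today's step, exactly as drawn: `FC(F)(F)c1cccc([N:7]=[N+:5]=[N-:8])c1.O=C[CH:4]=[CH2:6]>>O=C[C@@H:4]1[N:7](c2cccc(C(F)(F)F)c2)[N:5]=[N:8][CH2:6]1`.

What was the forecaster's first thought on seeing it? The forecaster thought that the double bond carrying the aldehyde group would be poor in electrons. As drawn, from left to right, this step is a 1,3-dipolar cycloaddition of an azide to an alkene. Partner A is `[N-:8]=[N+:5]=[N:7]c1cccc(C(F)(F)F)c1`, which bears N5, N7 and N8, and partner B is `[CH2:6]=[CH:4]C=O`, which bears C4 and C6.

Before going on, read the drawing with me, because everything that follows hangs on these atoms. N7 carries the aromatic ring with its trifluoromethyl group. C4 carries the aldehyde group, and C6 is the methylene end of the double bond. N7-C4 and N8-C6 are the two new bonds, and C4-C6 and N7-N5 each drop to a single bond. N5 stays between N7 and N8, so five atoms close into a ring: N7, N5, N8, C6 and C4.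

Now, where would the forecaster go from there? The forecaster reasoned that the filled azide orbital would be largest on N8 (a mistake, since it is largest on the substituted nitrogen, N7) and the empty alkene orbital largest on C6. It reasoned that this supposed pairing should make N8-C6 the shorter contact at the transition state. The forecaster expected N7-C4 to be the longer contact because it would join the more substituted ends. The forecaster thought that the trifluoromethyl group should dampen the azide a little and raise the barrier slightly. The forecaster argued that the alkene would still be a reasonable match for this azide, and it inferred its barrier figure from that balance. The forecaster concluded that the transition state should be early because both new bonds would still be stretched and the step would release energy.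

Now open the calculation. You start with the geometry and leave the energies for afterwards, so that you know what the molecules look like at the top of the path. The path has a single stage, and its saddle point has a single imaginary frequency of 381i cm-1. What does that mode do with the two contacts? Of the stretching of the two forming bonds in the imaginary mode, N8-C6 makes up 66%.

How long are those contacts? The optimised structure has an N8-C6 distance of 2.02 Å at the transition state. The forecast of 2.10 Å for N8-C6 was 0.08 Å too long, which counts as a hit. Turn to the other contact: the same structure has an N7-C4 distance of 2.15 Å. The forecast of 2.32 Å for N7-C4 was 0.17 Å too long. Side by side, N7-C4 at the transition state, 2.15 Å, is longer than N8-C6, 2.02 Å. For scale, the product ring has an N8-C6 distance of 1.48 Å at the product end of the path and an N7-C4 distance of 1.46 Å.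

What does it cost the two molecules to reach that shape, and what do they get back? You need a convention for the answer. What follows is enthalpy at B3LYP-D3(BJ)/def2-TZVP on geometries from B3LYP-D3(BJ)/def2-SVP in the gas phase, with each barrier counted from the separated molecules, wherever nothing else is named. Bending partner A into its saddle-point shape takes an electronic distortion energy of partner A of 23.2 kcal/mol at B3LYP-D3(BJ)/def2-SVP in the gas phase. Partner B pays an electronic distortion energy of partner B of 7.2 kcal/mol at B3LYP-D3(BJ)/def2-SVP in the gas phase. Against those costs stands an electronic interaction energy of -19.3 kcal/mol between the two distorted partners at the transition state at B3LYP-D3(BJ)/def2-SVP in the gas phase. The bare electronic profile has a barrier of 11.2 kcal/mol at B3LYP-D3(BJ)/def2-SVP in the gas phase, in electronic energy, above the separated molecules. The figure to carry away is a barrier of 16.1 kcal/mol at B3LYP-D3(BJ)/def2-TZVP//B3LYP-D3(BJ)/def2-SVP in the gas phase, in enthalpy, above the separated molecules. The blind forecast of 18.5 kcal/mol for the barrier in enthalpy above the separated molecules at B3LYP-D3(BJ)/def2-TZVP//B3LYP-D3(BJ)/def2-SVP in the gas phase was 2.4 kcal/mol too high. The whole step comes with a -15.0 kcal/mol reaction energy at B3LYP-D3(BJ)/def2-TZVP//B3LYP-D3(BJ)/def2-SVP in the gas phase, in enthalpy, between the separate, relaxed molecules of the two sides.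

One definition now: by bond order is meant the Wiberg bond order in the IAO basis, by charge the IAO charge, at B3LYP-D3(BJ)/def2-SVP. How far have the two new bonds come at the saddle point? The structure there has a bond order of 0.44 for N8-C6 at the transition state and a bond order of 0.31 for N7-C4. Put against the finished bonds, N8-C6 has made 44% of its change in bond order, and N7-C4 has made 32% of its change in bond order. What about the bonds already present in the two molecules? There the calculation has a bond order of 1.46 for C4-C6, a bond order of 1.41 for N7-N5 and a bond order of 2.06 for N8-N5. The balance between the two new bonds comes out as a synchronicity of 0.84 at the transition state. On average the two forming bonds stand at 38% of their change in bond order at the transition state. As for where the saddle point sits on the path, the blind forecast that the transition state would be early holds: the transition state is early. For steps of this kind the more reliable ωB97M-V/def2-TZVP puts the reaction energy about 10 kcal/mol lower than B3LYP-D3(BJ)/def2-TZVP does, which would make it about -25 kcal/mol in enthalpy for this step.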